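`CCC[CH:3]1C[O:9][CH2:8]1`

Let us put the bonds on the board. C3-C8 breaks, C8-H8 breaks, and C3-H8 forms; these are the three changes that the drawn structures demand. We start from `CCC[CH:3]1C[O:9][CH2:8]1`, a four-membered ring of three carbons and one oxygen, with a propyl chain on C3. C8 is the ring carbon that sits between C3 and O9, and H8 is one of its hydrogens.

Now we follow the atoms. H8 leaves C8 and goes to the neighbouring carbon C3, while the ring bond between these two carbons opens. C3 then bears a hydrogen where it had a ring bond, so the carbon chain becomes a plain pentyl group attached to O9. C8 keeps a single hydrogen and its link to O9, and nothing else. The product as drawn is `CCC[CH2:3]C[O+:9]=[CH-:8]`, with a formal positive charge on O9, a formal negative charge on C8, and C8-O9 rises to a double bond in the drawing. At the saddle point C3, H8 and C8 form a three-membered ring of reacting atoms, and C8-O9 lies outside that ring.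

The saddle point and the minima on both sides of it are optimised at B3LYP-D3(BJ)/def2-SVP, and every other level enters as a single point on those geometries. What do we want to learn from that? How high is the barrier for this hydrogen shift with ring opening? What does each of the other levels give for it? And what does the dispersion term do?

We need a convention for the energies: what follows is electronic energy at B3LYP-D3(BJ)/def2-SVP in the gas phase wherever nothing else is named, with each barrier counted from the minimum at the reactant end of the path.

For the climb itself, on the geometries optimised at B3LYP-D3(BJ)/def2-SVP, the saddle point's and those of the minima on both sides, the barrier in electronic energy above the minimum at the reactant end of the path in the gas phase comes to 84.4 kcal/mol at B3LYP-D3(BJ)/def2-SVP, 84.5 kcal/mol at B3LYP/def2-SVP, 85.9 kcal/mol at M06-2X/def2-TZVP and 85.4 kcal/mol at ωB97M-V/def2-TZVP.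

The reaction energies come next, in the same order of levels. At the geometry's own level we have a reaction energy in electronic energy between the minima at the two ends of the path at B3LYP-D3(BJ)/def2-SVP in the gas phase that comes to 46.8 kcal/mol. With the dispersion term left off we find a reaction energy in electronic energy between the minima at the two ends of the path at B3LYP/def2-SVP//B3LYP-D3(BJ)/def2-SVP in the gas phase that comes to 46.1 kcal/mol. The third entry is a reaction energy in electronic energy between the minima at the two ends of the path at M06-2X/def2-TZVP//B3LYP-D3(BJ)/def2-SVP in the gas phase that comes to 47.0 kcal/mol. The fourth is a reaction energy in electronic energy between the minima at the two ends of the path at ωB97M-V/def2-TZVP//B3LYP-D3(BJ)/def2-SVP in the gas phase that comes to 46.6 kcal/mol.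

Now the shifts of the barrier against the geometry's own level. On the dispersion term, at B3LYP-D3(BJ)/def2-SVP, in electronic energy, the D3(BJ) dispersion term moves the barrier, counted from the minimum at the reactant end of the path, by 0.2 kcal/mol, which counts as about the same. Turning to the third level, set against B3LYP-D3(BJ)/def2-SVP, M06-2X/def2-TZVP//B3LYP-D3(BJ)/def2-SVP raises the barrier, counted from the minimum at the reactant end of the path, by 1.5 kcal/mol, both in electronic energy in the gas phase. For the fourth level, set against B3LYP-D3(BJ)/def2-SVP, ωB97M-V/def2-TZVP//B3LYP-D3(BJ)/def2-SVP moves the barrier, counted from the minimum at the reactant end of the path, by 1.0 kcal/mol, which counts as about the same, both in electronic energy in the gas phase.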